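On seeing these two structures, the forecaster thought that one molecule would rearrange inside itself. Here they are: `C/[N:8]=[C:2](\C(F)(F)F)[O:5][c:6]1ccc(F)cc1>>C[N:8]([C:2](C(F)(F)F)=[O:5])[c:6]1ccc(F)cc1`. Read the left side with me. A fluorinated aryl ring is attached through C6 to O5, O5 sits on C2, and C2 carries a trifluoromethyl group and a double bond to N8, which bears a methyl group. On the right, C6 sits on N8 and C2 carries a double bond to O5. So you see C6-O5 break and C6-N8 form, while O5-C2 rises to a double bond and C2-N8 drops to a single bond. The step drawn here, read from left to right, is a Chapman rearrangement.

What shape should the crossing have? The forecaster pictured O5, C2, N8 and C6 all close to one another at the transition state. It expected C6 to be bound to both heteroatoms, with partial tetrahedral character at that ipso carbon. How high should the climb be? The forecaster reasoned that the trifluoromethyl group would lower the nucleophilicity of N8 and raise the barrier somewhat. The fluorine on the migrating ring was expected to do little to help. The forecaster reasoned that migrations of this sort would demand strong heating. And the two partial bonds? The forecaster argued that a product this stable should pull the transition state toward the reactant side, but that the arrangement of the four atoms would force both bonds to be comparable. It expected C6-N8 to stay a little longer than C6-O5. The forecaster concluded that the transition state would be central.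

Now you can open the calculation. Its saddle point has a single imaginary frequency of 627i cm-1. That mode deserves a look. Of the stretching of the two forming and breaking bonds in the imaginary mode, C6-O5 makes up 60%. Along the whole route, the path has a single stage.

Take C6-O5, the bond that breaks. The calculation has C6-O5 at 1.39 Å at the reactant end of the path and C6-O5 at 1.81 Å at the transition state. The forecast of 1.92 Å for C6-O5 turned out 0.11 Å too long, which counts as a hit. What about C6-N8, the bond that forms? The optimised structure has C6-N8 at 1.93 Å. The forecast of 2.02 Å for C6-N8 turned out 0.09 Å too long, which counts as a hit. The path closes with C6-N8 at 1.44 Å at the product end of the path.

How far has each bond come? For that you need bond orders and charges, so fix the terms. By bond order is meant the Wiberg bond order in the IAO basis, by charge the IAO charge, at B3LYP-D3(BJ)/def2-SVP. The saddle point carries a C6-N8 bond order of 0.45 at the transition state and a C6-O5 bond order of 0.49. The pair at C2 shows an O5-C2 bond order of 1.32 and a C2-N8 bond order of 1.58. Put these on a scale: C6-N8 has covered 46% of the way to its product bond order, and C6-O5 has covered 49% of the way to its product bond order. On average the two forming and breaking bonds stand at 47% of their change in bond order, with a synchronicity of 0.97 at the transition state. C6-O5 and C6-N8 are about equally far along at the transition state. The blind forecast that the transition state would be central holds: the saddle point is central.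

And the charges on the three atoms at the centre of the change? For the migrating carbon the calculation has C6 with a charge of 0.19 e at the reactant end of the path and C6 with a charge of 0.22 e at the transition state. The oxygen shows O5 with a charge of -0.31 e at the reactant end of the path and O5 with a charge of -0.39 e at the transition state. The nitrogen shows N8 with a charge of -0.30 e at the reactant end of the path and N8 with a charge of -0.24 e at the transition state.

Last comes the energy. Unless something else is named, barriers are counted from the reactant at its lowest located minimum and given in electronic energy, in the gas phase, at ωB97M-V/def2-TZVP//B3LYP-D3(BJ)/def2-SVP. For the whole step the calculation gives a -21.8 kcal/mol reaction energy at ωB97M-V/def2-TZVP//B3LYP-D3(BJ)/def2-SVP in the gas phase, in electronic energy, between the reactant and the product, each at its lowest located minimum. And the climb? Computed, it comes to a barrier of 44.9 kcal/mol at ωB97M-V/def2-TZVP//B3LYP-D3(BJ)/def2-SVP in the gas phase, in electronic energy, above the reactant at its lowest located minimum. The blind forecast of 38.0 kcal/mol for the barrier in electronic energy above the reactant at its lowest located minimum at ωB97M-V/def2-TZVP//B3LYP-D3(BJ)/def2-SVP in the gas phase turned out 6.9 kcal/mol too low.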